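`N#Cc1ccc([N:6]=[N+:5]=[N-:7])cc1.CC(=O)[C:2]#[CH:1]`

Two bonds have to be made, N6-C2 and N7-C1, and none has to be broken in the reaction as drawn, `N#Cc1ccc([N:6]=[N+:5]=[N-:7])cc1.CC(=O)[C:2]#[CH:1]>>CC(=O)[c:2]1[n:6](-c2ccc(C#N)cc2)[n:5][n:7][cH:1]1`. As drawn, from left to right, this step is a 1,3-dipolar cycloaddition of an azide to an alkyne. N6 is the azide nitrogen that carries the benzene ring, with the cyano group para to it; N5 stands next to it with the positive formal charge, and N7 is the terminal nitrogen with the negative one. On the alkyne, C2 carries the acetyl group, C1 carries the hydrogen, and a triple bond joins the two carbons. Each end of the three-nitrogen chain meets one alkyne carbon: N6 goes to the carbon with the acetyl group, N7 to the carbon with the hydrogen. The product holds a five-membered ring of three nitrogens and two carbons.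

The saddle point and the minima on both sides were optimised at B3LYP-D3(BJ)/def2-SVP in the gas phase. All other levels here are single points on those structures. How high is the barrier at the level of the optimisation? What does each single point give for this saddle point, and how large is each shift? In what follows, energies are given in electronic energy at B3LYP-D3(BJ)/def2-SVP in the gas phase and a barrier is counted from the separated molecules, unless something else is named.

Reaching the saddle point takes a barrier of 10.5 kcal/mol at B3LYP-D3(BJ)/def2-SVP in the gas phase, in electronic energy, above the separated molecules. The first single point changes the basis set alone. It gives a barrier of 14.5 kcal/mol at B3LYP-D3(BJ)/def2-TZVP//B3LYP-D3(BJ)/def2-SVP in the gas phase, in electronic energy, above the separated molecules. Two other functionals, each with its own basis set, come next. One yields a barrier of 17.1 kcal/mol at M06-2X/6-311+G(d,p)//B3LYP-D3(BJ)/def2-SVP in the gas phase, in electronic energy, above the separated molecules. The other yields a barrier of 17.2 kcal/mol at ωB97M-V/def2-TZVP//B3LYP-D3(BJ)/def2-SVP in the gas phase, in electronic energy, above the separated molecules.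

Now the reaction energies, taken in the same order of levels. The step as a whole carries a -72.3 kcal/mol reaction energy at B3LYP-D3(BJ)/def2-SVP in the gas phase, in electronic energy, between the separate, relaxed molecules of the two sides. The first single point gives a -64.3 kcal/mol reaction energy at B3LYP-D3(BJ)/def2-TZVP//B3LYP-D3(BJ)/def2-SVP in the gas phase, in electronic energy, between the separate, relaxed molecules of the two sides. The second gives a -71.5 kcal/mol reaction energy at M06-2X/6-311+G(d,p)//B3LYP-D3(BJ)/def2-SVP in the gas phase, in electronic energy, between the separate, relaxed molecules of the two sides, and the third gives a -72.2 kcal/mol reaction energy at ωB97M-V/def2-TZVP//B3LYP-D3(BJ)/def2-SVP in the gas phase, in electronic energy, between the separate, relaxed molecules of the two sides.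

The shifts of the barrier against the level of the optimisation come in the same order. For the first single point, going from B3LYP-D3(BJ)/def2-SVP to B3LYP-D3(BJ)/def2-TZVP//B3LYP-D3(BJ)/def2-SVP, in electronic energy in the gas phase, raises the barrier, counted from the separated molecules, by 4.0 kcal/mol. For the second, going from B3LYP-D3(BJ)/def2-SVP to M06-2X/6-311+G(d,p)//B3LYP-D3(BJ)/def2-SVP, in electronic energy in the gas phase, raises the barrier, counted from the separated molecules, by 6.6 kcal/mol. For the third, going from B3LYP-D3(BJ)/def2-SVP to ωB97M-V/def2-TZVP//B3LYP-D3(BJ)/def2-SVP, in electronic energy in the gas phase, raises the barrier, counted from the separated molecules, by 6.7 kcal/mol.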